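Bonds to make and break: that is where I start, with the reaction as drawn, `C[C:1](C)=[C:3](N)/[N:6]=[C:4](\C)N>>C[C:1]1(C)[C:3](N)=[N:6][C:4]1(C)N`. C4-C1 is the new bond. C1-C3 drops to a single bond. C3-N6 rises to a double bond. C4-N6 drops to a single bond. So one bond forms, three bonds change order, and nothing breaks outright.

Now I check who carries what. C1 bears two methyl groups. C3 bears an amino group and is bonded to C1 and N6. C4 bears a methyl group and an amino group. N6 links C3 to C4. The chain runs C1, C3, N6, C4. Joining its two ends closes a four-membered ring, and the product holds that ring. Each amino group stays on its own carbon, and I see no hydrogen change places. At the saddle point the reacting atoms form a ring of four atoms.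

Next, the geometries. The saddle point and the minima on both sides were optimised at B3LYP-D3(BJ)/def2-SVP. Every other level I use is a single point on those geometries.

That leaves my questions. How high is the barrier to this ring closure? What does the dispersion term do to it? How far does the number differ from one level to another? And how far apart do the two ends of the path lie?

I fix the convention now. What follows is electronic energy at B3LYP-D3(BJ)/def2-SVP in the gas phase wherever nothing else is named, with each barrier counted from the minimum at the reactant end of the path.

I take the shifts before any barrier. The dispersion term is my starting point. At B3LYP-D3(BJ)/def2-SVP, in electronic energy, the D3(BJ) dispersion term moves the barrier, counted from the minimum at the reactant end of the path, by 0.7 kcal/mol, which counts as about the same. I turn to the next level. Going from B3LYP-D3(BJ)/def2-SVP to M06-2X/def2-TZVP//B3LYP-D3(BJ)/def2-SVP, in electronic energy in the gas phase, raises the barrier, counted from the minimum at the reactant end of the path, by 2.2 kcal/mol. One level remains. Going from B3LYP-D3(BJ)/def2-SVP to ωB97M-V/def2-TZVP//B3LYP-D3(BJ)/def2-SVP, in electronic energy in the gas phase, moves the barrier, counted from the minimum at the reactant end of the path, by 0.4 kcal/mol, which counts as about the same.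

Now the barriers themselves, in the same order, opening with the level of the geometries. The calculation gives a 32.5 kcal/mol barrier in electronic energy above the minimum at the reactant end of the path at B3LYP-D3(BJ)/def2-SVP in the gas phase. Then comes a 33.2 kcal/mol barrier in electronic energy above the minimum at the reactant end of the path at B3LYP/def2-SVP//B3LYP-D3(BJ)/def2-SVP in the gas phase. Next I write down a 34.7 kcal/mol barrier in electronic energy above the minimum at the reactant end of the path at M06-2X/def2-TZVP//B3LYP-D3(BJ)/def2-SVP in the gas phase. I close the set with a 32.9 kcal/mol barrier in electronic energy above the minimum at the reactant end of the path at ωB97M-V/def2-TZVP//B3LYP-D3(BJ)/def2-SVP in the gas phase.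

One question is still open: the gap between the open chain and the ring product. I keep the same order of levels. I start from a reaction energy in electronic energy between the minima at the two ends of the path at B3LYP-D3(BJ)/def2-SVP in the gas phase that comes to 11.9 kcal/mol. Then I have a reaction energy in electronic energy between the minima at the two ends of the path at B3LYP/def2-SVP//B3LYP-D3(BJ)/def2-SVP in the gas phase that comes to 12.7 kcal/mol. Next stands a reaction energy in electronic energy between the minima at the two ends of the path at M06-2X/def2-TZVP//B3LYP-D3(BJ)/def2-SVP in the gas phase that comes to 9.6 kcal/mol. The set ends with a reaction energy in electronic energy between the minima at the two ends of the path at ωB97M-V/def2-TZVP//B3LYP-D3(BJ)/def2-SVP in the gas phase that comes to 6.9 kcal/mol.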